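In `Br[c:2]1nc[cH:5][n:7][n:9]1.Clc1ccccc1C[C:6]#[CH:3]>>Clc1ccccc1C[c:6]1[cH:5]cn[c:2](Br)[cH:3]1.[N:7]#[N:9]` the bonds to be made are C2-C3 and C5-C6, and the bonds to be broken are C2-N9 and N7-C5. The step drawn here, read from left to right, is a Diels-Alder reaction of a triazine or pyridazine with an alkyne in which dinitrogen leaves in the same kinetic step. From the saddle point the path followed at this level leads down to the aromatic ring and dinitrogen and passes the bicyclic adduct's geometry without stopping at a minimum. The molecule on the left is a triazine: a six-membered ring of three nitrogen atoms and three carbon atoms, in which N7 and N9 are neighbours. C2 is bonded to N9 and carries a bromine atom; C5 is bonded to N7 and carries a hydrogen atom. The other path round the ring from C2 to C5 runs through another nitrogen atom and a carbon atom bearing hydrogen, and C2 and C5 stand across the ring from each other. The partner is a terminal alkyne: C3 carries a hydrogen atom, and C6 carries a methylene group that links it to a benzene ring with a chlorine atom ortho to that methylene. N7 and N9 leave the ring and depart as dinitrogen. The new ring is a pyridine with its nitrogen atom next to C2: C2 bears the bromine atom, C3 and C5 each bear a hydrogen atom, and C6 bears the methylene group with its chlorinated benzene ring. Electronic energies in the gas phase, barriers from the separated molecules; both levels on geometries from B3LYP-D3(BJ)/def2-SVP. This step's barrier reads 18.0 kcal/mol at B3LYP-D3(BJ)/def2-SVP and 22.2 kcal/mol at ωB97M-V/def2-TZVP, a move by +4.2 kcal/mol. Computed alike, 296 steps of its class show a median move of +4.1 kcal/mol; eight of ten of those steps lie between +3.0 kcal/mol and +6.4 kcal/mol: this step lies inside that span. For a next step computed alike, put the ωB97M-V/def2-TZVP barrier at the B3LYP-D3(BJ)/def2-SVP barrier plus the class's median, allowance 2.3 kcal/mol: eight of ten or more of the steps counted came within the allowance. With nothing added this step's barriers at B3LYP-D3(BJ)/def2-SVP and at ωB97M-V/def2-TZVP lie 4.2 kcal/mol apart; the sum with the median is 22.1 kcal/mol, 0.1 kcal/mol the distance left: within the allowance. This step belongs to the 296 steps counted.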